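At the reactant end of the path, with every bond still as drawn, the step stands as `O=[N+]([O-])c1ccc([CH:6]=[O+:3][BH3-:4])cc1>>O=[N+]([O-])c1ccc([CH2:6][O:3][BH2:4])cc1`. The step drawn here, read from left to right, is a hydride shift from boron to carbon in the Lewis adduct of a borane and a carbonyl compound.

The left-hand structure is a single molecule, built on a benzene ring that carries two substituents para to each other. One substituent is a nitro group. Its nitrogen bears a formal positive charge and one of its oxygens a formal negative charge, and the group is drawn alike on both sides of the arrow. The other substituent is the carbonyl carbon C6, which is bonded to the ring, bears one hydrogen and is doubly bonded to O3. O3 has a second neighbour, B4, and it carries a formal positive charge. B4 bears three hydrogens, one of which is the named H4, and it carries a formal negative charge. The reacting atoms are thus a chain of C6, O3 and B4, with H4 on the boron end, the benzene ring on the carbon end, and the nitro group para on that ring.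

The right-hand structure has the same heavy atoms in the same order. C6 now bears two hydrogens, the one it had from the start and the former H4, and it remains bonded to the ring. O3 has two single bonds, one to C6 and one to B4, and its formal charge is gone. B4 bears two hydrogens, has three neighbours in all, and its formal charge is gone as well.

Read from one side of the arrow to the other, the drawing asks for these changes. H4-C6 forms. B4-H4 breaks. C6-O3 drops to a single bond. B4-O3 is drawn as a single bond on both sides. The hydrogen H4 is the one atom that changes its partner, passing between two atoms that are both bonded to O3. The ring and the nitro group take no part in the list of bonds that change.

Energies are electronic, at B3LYP-D3(BJ)/def2-SVP in the gas phase, counted from the minimum at the reactant end of the path; how far a bond has come means the share made of its change in Wiberg bond order between the path's two ends. This step's barrier is 15.3 kcal/mol and its reaction energy -34.8 kcal/mol. The saddle point in numbers: H4-C6 2.04 Å (bond order 0.08) and B4-H4 1.25 Å (bond order 0.84). At the saddle point the two forming and breaking bonds have come 11% of their way on the mean; its class, 85 steps computed alike, has a median of 10%, with eight of ten from 4% to 14%: this step lies inside that span. Of these steps the half with a reaction energy of -37.5 kcal/mol or under has its saddle points at a median of 12%, the other half at 10%: 2 points apart, the more downhill half the further along, but step by step the tie is weak (a correlation of -0.16 between reaction energy and progress; short of -0.50): in this class the two halves do not part clearly; this step is of the less downhill half. Over 116 classes computed alike the classes' saddle points lie at a median of 27% in the most downhill third of the classes, by their median reaction energies (-107.7 kcal/mol to -31.9 kcal/mol), of 40% in the middle third and of 51% in the third at the uphill end (-6.0 kcal/mol to +37.8 kcal/mol); this step's class, at -37.5 kcal/mol, stands in the first third; for related steps textbooks know this direction, the more downhill the earlier the saddle point, as the Hammond postulate; inside this step's own class, as said, the halves do not show it. Eight of ten or more of the steps of this step's class keep within 6 points of its median; allow for as much on a next step of the class.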